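Take the groups first, and read them off the reaction as drawn: `FC(F)(F)/[C:4]([CH3:6])=[CH:8]/[CH:5]=[CH:2]/F>>FC(F)(F)[C:4](=[CH2:6])/[CH:8]=[CH:5]\[CH2:2]F`. On the left, C4 carries the trifluoromethyl group and the methyl carbon C6, and C6 holds the named hydrogen H6. At the other end of the chain, C2 carries a fluorine atom and one hydrogen. Between them stand C8 and C5, each with one hydrogen of its own.

What happens across the arrow? H6 leaves C6 and arrives on C2, so the bond H6-C6 breaks and the bond H6-C2 forms. In the same step, C6-C4 rises to a double bond, C4-C8 drops to a single bond, C8-C5 rises to a double bond and C5-C2 drops to a single bond. The product has a methylene end at C6 and a carbon at C2 with fluorine and two hydrogens.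

As drawn, from left to right, this step is a [1,5]-sigmatropic hydrogen shift.

You now have the structures, but what does the step cost? How high is the saddle point that carries H6 across? Does the product lie above or below the reactant? And how far do those two numbers differ from one level of theory to the next?

The saddle point and the minima on both sides were optimised at B3LYP-D3(BJ)/def2-SVP in the gas phase. Each other level you meet below is a single point on those structures. Energies are given in electronic energy at B3LYP-D3(BJ)/def2-SVP in the gas phase and a barrier is counted from the reactant at its lowest located minimum, unless something else is named.

What stands between the reactant and the saddle point? The calculation gives a barrier of 38.4 kcal/mol above the reactant at its lowest located minimum, in electronic energy at B3LYP-D3(BJ)/def2-SVP in the gas phase. For the step from end to end, you get a reaction energy that comes to 9.6 kcal/mol between the reactant and the product, each at its lowest located minimum, in electronic energy at B3LYP-D3(BJ)/def2-SVP in the gas phase.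

Now keep the functional and change the basis set, which brings you to B3LYP-D3(BJ)/6-31G(d). What is the height here? This single point has a barrier of 39.6 kcal/mol above the reactant at its lowest located minimum, in electronic energy at B3LYP-D3(BJ)/6-31G(d)//B3LYP-D3(BJ)/def2-SVP in the gas phase. The step from end to end comes out as a reaction energy that comes to 9.3 kcal/mol between the reactant and the product, each at its lowest located minimum, in electronic energy at B3LYP-D3(BJ)/6-31G(d)//B3LYP-D3(BJ)/def2-SVP in the gas phase. Going from B3LYP-D3(BJ)/def2-SVP to B3LYP-D3(BJ)/6-31G(d)//B3LYP-D3(BJ)/def2-SVP, in electronic energy in the gas phase, raises the barrier, counted from the reactant at its lowest located minimum, by 1.2 kcal/mol.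

Next stands B3LYP/6-31G(d), on that same basis set. What do you read there? The saddle point lies at a barrier of 40.7 kcal/mol above the reactant at its lowest located minimum, in electronic energy at B3LYP/6-31G(d)//B3LYP-D3(BJ)/def2-SVP in the gas phase. For the whole step you find a reaction energy that comes to 10.0 kcal/mol between the reactant and the product, each at its lowest located minimum, in electronic energy at B3LYP/6-31G(d)//B3LYP-D3(BJ)/def2-SVP in the gas phase. Going from B3LYP-D3(BJ)/def2-SVP to B3LYP/6-31G(d)//B3LYP-D3(BJ)/def2-SVP, in electronic energy in the gas phase, raises the barrier, counted from the reactant at its lowest located minimum, by 2.3 kcal/mol.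

Finally, take another functional and another basis set at once: M06-2X/6-311+G(d,p). What does this level give? The saddle point now stands at a barrier of 40.8 kcal/mol above the reactant at its lowest located minimum, in electronic energy at M06-2X/6-311+G(d,p)//B3LYP-D3(BJ)/def2-SVP in the gas phase. Between the two ends of the step you have a reaction energy that comes to 6.8 kcal/mol between the reactant and the product, each at its lowest located minimum, in electronic energy at M06-2X/6-311+G(d,p)//B3LYP-D3(BJ)/def2-SVP in the gas phase. Going from B3LYP-D3(BJ)/def2-SVP to M06-2X/6-311+G(d,p)//B3LYP-D3(BJ)/def2-SVP, in electronic energy in the gas phase, raises the barrier, counted from the reactant at its lowest located minimum, by 2.4 kcal/mol.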